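Look at the ring of atoms in which the bonds change, and take the reaction as drawn: `C[CH:9](C)[B:2]1OCCO1.C[C:6](=[O:1])[OH:4]>>C[CH2:9]C.C[C:6]([O:1][B:2]1OCCO1)=[O:4]`. Walk round it from boron: B2, C9, H4, O4, C6, O1, and back to B2. At the transition state these reacting atoms form a ring of six atoms. Which bonds must change? B2-O1 and C9-H4 form, while B2-C9 and H4-O4 break. On the acid's side, C6-O1 drops to a single bond and O4-C6 rises to a double bond. The step drawn here, read from left to right, is a protonolysis of a carbon-boron bond by a carboxylic acid through a six-membered ring.

The saddle point and the minima on both sides were optimised at B3LYP-D3(BJ)/def2-SVP, and every other level here is a single point on those structures. You have two open questions. How high is the saddle point, and how far does its number differ from level to level? The level is B3LYP-D3(BJ)/def2-SVP in the gas phase and the energies are given in electronic energy, unless something else is named; a barrier is counted from the separated molecules. For the geometry's own level, the calculation gives a barrier of 21.8 kcal/mol in electronic energy above the separated molecules at B3LYP-D3(BJ)/def2-SVP in the gas phase. And the step as a whole? Here you find a -22.0 kcal/mol reaction energy in electronic energy between the separate, relaxed molecules of the two sides at B3LYP-D3(BJ)/def2-SVP in the gas phase.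

Now keep the basis set and leave out the dispersion term. What do you get? You get a barrier of 28.6 kcal/mol in electronic energy above the separated molecules at B3LYP/def2-SVP//B3LYP-D3(BJ)/def2-SVP in the gas phase. Beside it stands a -23.2 kcal/mol reaction energy in electronic energy between the separate, relaxed molecules of the two sides at B3LYP/def2-SVP//B3LYP-D3(BJ)/def2-SVP in the gas phase. How big is the shift? In electronic energy in the gas phase, the change from B3LYP-D3(BJ)/def2-SVP to B3LYP/def2-SVP//B3LYP-D3(BJ)/def2-SVP raises the barrier, counted from the separated molecules, by 6.8 kcal/mol.

Next, put the dispersion term back and change the basis set. This single point yields a barrier of 25.1 kcal/mol in electronic energy above the separated molecules at B3LYP-D3(BJ)/6-31G(d)//B3LYP-D3(BJ)/def2-SVP in the gas phase. For the step as a whole, you read a -24.6 kcal/mol reaction energy in electronic energy between the separate, relaxed molecules of the two sides at B3LYP-D3(BJ)/6-31G(d)//B3LYP-D3(BJ)/def2-SVP in the gas phase. And the shift? In electronic energy in the gas phase, the change from B3LYP-D3(BJ)/def2-SVP to B3LYP-D3(BJ)/6-31G(d)//B3LYP-D3(BJ)/def2-SVP raises the barrier, counted from the separated molecules, by 3.3 kcal/mol.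

What about another functional, on another basis set? The calculation returns a barrier of 23.7 kcal/mol in electronic energy above the separated molecules at PBE0-D3(BJ)/def2-TZVP//B3LYP-D3(BJ)/def2-SVP in the gas phase. With it comes a -18.8 kcal/mol reaction energy in electronic energy between the separate, relaxed molecules of the two sides at PBE0-D3(BJ)/def2-TZVP//B3LYP-D3(BJ)/def2-SVP in the gas phase. Here is the shift for this pair of levels. In electronic energy in the gas phase, the change from B3LYP-D3(BJ)/def2-SVP to PBE0-D3(BJ)/def2-TZVP//B3LYP-D3(BJ)/def2-SVP raises the barrier, counted from the separated molecules, by 1.9 kcal/mol.

A third functional remains, and you meet it on two basis sets. On the first of them, you have a barrier of 22.8 kcal/mol in electronic energy above the separated molecules at ωB97X-D/def2-SVP//B3LYP-D3(BJ)/def2-SVP in the gas phase. The two sides of the step stand at a -20.4 kcal/mol reaction energy in electronic energy between the separate, relaxed molecules of the two sides at ωB97X-D/def2-SVP//B3LYP-D3(BJ)/def2-SVP in the gas phase. And on the second? There the saddle point stands at a barrier of 29.6 kcal/mol in electronic energy above the separated molecules at ωB97X-D/6-311+G(d,p)//B3LYP-D3(BJ)/def2-SVP in the gas phase. Alongside it you have a -17.1 kcal/mol reaction energy in electronic energy between the separate, relaxed molecules of the two sides at ωB97X-D/6-311+G(d,p)//B3LYP-D3(BJ)/def2-SVP in the gas phase. One shift remains for you to read. In electronic energy in the gas phase, the change from B3LYP-D3(BJ)/def2-SVP to ωB97X-D/6-311+G(d,p)//B3LYP-D3(BJ)/def2-SVP raises the barrier, counted from the separated molecules, by 7.8 kcal/mol.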